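In `CO[C:3]1=[C:2](C(C)(C)C)[CH2:5][C:6](=O)[O:8][CH2:4]1>>CO[C:3]([C:2](C(C)(C)C)=[CH2:5])=[CH2:4].O=[C:6]=[O:8]`, C5-C6 and C4-O8 break, while C5-C2, C3-C4 and O8-C6 rise to double bonds and C2-C3 drops to a single bond. As drawn, from left to right, this step is a retro-hetero-Diels-Alder loss of carbon dioxide from a 3,6-dihydro-2-pyranone to a diene. The reactant `CO[C:3]1=[C:2](C(C)(C)C)[CH2:5][C:6](=O)[O:8][CH2:4]1` is a six-membered ring of five carbon atoms and one oxygen atom, running C3, C2, C5, C6, O8, C4 and back to C3. C3 and C2 share the one carbon-carbon double bond of the ring. C3 carries a methoxy group and C2 a tert-butyl group, so each of these two alkene carbons bears one substituent outside the ring and no hydrogen. C5 is a methylene group between C2 and the carbonyl carbon C6. C6 bears a carbonyl oxygen outside the ring and is joined to the ring oxygen O8, so the ring contains a cyclic ester. C4 is a second methylene group, between O8 and C3. The two methylene carbons therefore stand at opposite ends of the ring double bond, C5 on C2 and C4 on C3. The methoxy group, the tert-butyl group and the carbonyl oxygen are all attached to ring atoms, and their bonds to those atoms are absent from the list of changes. The ring opens into two molecules, `[CH2:4]=[C:3](OC)[C:2](=[CH2:5])C(C)(C)C` and `O=[C:6]=[O:8]`. New in the open-chain diene are its two methylene ends, C5 and C4, while its two inner carbons, C2 and C3, carry the tert-butyl and methoxy groups. In carbon dioxide, C6 now bears two double bonds to oxygen, one of them to O8. Barriers from the reactant at its lowest located minimum, in electronic energy, in the gas phase, on geometries optimised at B3LYP-D3(BJ)/def2-SVP. This step's barrier is 37.6 kcal/mol at B3LYP/def2-SVP and 36.3 kcal/mol at B3LYP-D3(BJ)/def2-SVP: it moves by -1.3 kcal/mol. Eight of ten of the 476 steps of its class computed alike show a move between -1.7 kcal/mol and -0.1 kcal/mol, with a median of -1.0 kcal/mol: this step lies inside that span. For a next step of this class computed alike: add the class's median to the barrier at B3LYP/def2-SVP and allow for 0.9 kcal/mol: so near the sum came to the barrier at B3LYP-D3(BJ)/def2-SVP in eight of ten or more of these steps. Tried on this step: 36.6 kcal/mol expected, 36.3 kcal/mol found at B3LYP-D3(BJ)/def2-SVP: off by 0.3 kcal/mol, inside the allowance.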